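The diene `Cl[C:2]1=[CH:3][CH:9]=[CH:5]C1` is a five-membered ring with one methylene group; chlorine sits on the terminus C2, while the other terminus, C5, bears hydrogen. In the quinone `O=C1C=CC(=O)[C:4](F)=[CH:6]1` the reacting double bond C6-C4 lies between two carbonyl groups, with fluorine on C4 and hydrogen on C6. Two new bonds, C2-C6 and C5-C4, are drawn in the product `O=C1C=CC(=O)[C@@:4]2(F)[C@H:5]3[CH:9]=[CH:3][C@:2](Cl)(C3)[C@@H:6]12`. C2-C3, C9-C5 and C6-C4 each drop to a single bond, and C3-C9 rises to a double bond. The chlorine ends on a bridgehead carbon, and the fluorine ends on a ring-fusion carbon that carries no hydrogen. The reacting atoms form a ring of six atoms at the endo transition state.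

The forecaster reasoned that a cyclic diene with its termini already close should react fast with a double bond flanked by two carbonyl groups. It thought that the chlorine would draw electron density from the diene and so slow the addition. The fluorine was expected to add repulsion at the new quaternary centre, so the barrier guess was set above that of the halogen-free pair. For the reaction energy the forecaster argued that trading two pi bonds for two sigma bonds should release much energy, and that the bicyclic skeleton and the two halogenated centres would trim the release.

The question of height needs a convention: energies are given in electronic energy at ωB97M-V/def2-TZVP//B3LYP-D3(BJ)/def2-SVP in the gas phase, unless something else is named, and a barrier is counted from the separated molecules. For this saddle point the calculation gives an 11.2 kcal/mol barrier in electronic energy above the separated molecules at ωB97M-V/def2-TZVP//B3LYP-D3(BJ)/def2-SVP in the gas phase. On the height of the climb, the blind forecast of 17.0 kcal/mol for the barrier in electronic energy above the separated molecules at ωB97M-V/def2-TZVP//B3LYP-D3(BJ)/def2-SVP in the gas phase came out 5.8 kcal/mol too high. The product side comes with a reaction energy of -27.8 kcal/mol in electronic energy between the separate, relaxed molecules of the two sides at ωB97M-V/def2-TZVP//B3LYP-D3(BJ)/def2-SVP in the gas phase. The blind forecast of -24.0 kcal/mol for the reaction energy in electronic energy between the separate, relaxed molecules of the two sides at ωB97M-V/def2-TZVP//B3LYP-D3(BJ)/def2-SVP in the gas phase came out 3.8 kcal/mol too high.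

The same saddle point can be counted from another starting point. The two partners form a complex, and from there the computed value is an 18.5 kcal/mol barrier in electronic energy above the complex of the two partners at ωB97M-V/def2-TZVP//B3LYP-D3(BJ)/def2-SVP in the gas phase. At the level of the geometries, counted from the complex of the two partners the barrier in electronic energy at B3LYP-D3(BJ)/def2-SVP in the gas phase is 10.5 kcal/mol higher than counted from the separated molecules. The depth of the complex is no sharp number here: in a double-zeta basis close partners borrow each other's basis functions, and that lowers both the complex and the transition state by a few kcal/mol against the separated molecules.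

Next comes the level of theory: keeping the structures of the saddle point and of the minima on both sides as B3LYP-D3(BJ)/def2-SVP gave them, the barrier in electronic energy above the separated molecules in the gas phase is 6.1 kcal/mol at B3LYP-D3(BJ)/def2-SVP, 11.0 kcal/mol at B3LYP-D3(BJ)/def2-TZVP, 11.7 kcal/mol at M06-2X/def2-TZVP, 11.4 kcal/mol at ωB97X-D/6-311+G(d,p) and 11.2 kcal/mol at ωB97M-V/def2-TZVP. Against the geometry's own level, going from B3LYP-D3(BJ)/def2-SVP to B3LYP-D3(BJ)/def2-TZVP//B3LYP-D3(BJ)/def2-SVP, in electronic energy in the gas phase, raises the barrier, counted from the separated molecules, by 5.0 kcal/mol. With another functional, going from B3LYP-D3(BJ)/def2-SVP to M06-2X/def2-TZVP//B3LYP-D3(BJ)/def2-SVP, in electronic energy in the gas phase, raises the barrier, counted from the separated molecules, by 5.7 kcal/mol, and going from B3LYP-D3(BJ)/def2-SVP to ωB97X-D/6-311+G(d,p)//B3LYP-D3(BJ)/def2-SVP, in electronic energy in the gas phase, raises the barrier, counted from the separated molecules, by 5.3 kcal/mol.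

The medium comes as the closing variable. For acetonitrile, going from the gas phase to a conductor-like polarizable continuum model of acetonitrile at B3LYP-D3(BJ)/def2-SVP, in electronic energy, lowers the barrier, counted from the separated molecules, by 1.3 kcal/mol, whereas going from the gas phase to the SMD (solvation model based on density) continuum model of acetonitrile at B3LYP-D3(BJ)/def2-SVP, in electronic energy, moves the barrier, counted from the separated molecules, by 0.1 kcal/mol, which counts as about the same. For toluene, going from the gas phase to a conductor-like polarizable continuum model of toluene at B3LYP-D3(BJ)/def2-SVP, in electronic energy, moves the barrier, counted from the separated molecules, by 0.6 kcal/mol, which counts as about the same, and going from the gas phase to the SMD (solvation model based on density) continuum model of toluene at B3LYP-D3(BJ)/def2-SVP, in electronic energy, raises the barrier, counted from the separated molecules, by 1.2 kcal/mol.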